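`C/[N+:4]([CH2-:3])=[CH:8]/C.C/[CH:9]=[CH:7]\OC(F)(F)F`

The question is what exchanging the methyl group on C8 for an acetyl group does to the barrier and the transition state of this cycloaddition.

The methyl member is drawn as `C/[N+:4]([CH2-:3])=[CH:8]/C.C/[CH:9]=[CH:7]\OC(F)(F)F>>C[N:4]1[CH2:3][C@@H:9](C)[C@@H:7](OC(F)(F)F)[C@@H:8]1C`, and the acetyl member starts from `[CH2-:3]/[N+:4](C)=[CH:8]\[C:6](C)=O` with the same alkene. In both, C3 is a methylene end and N4 carries a methyl group. On the alkene, C7 bears the trifluoromethoxy group and C9 bears a methyl group. C8-C7 and C3-C9 are the two bonds that form, and they close a ring of five atoms. The one change sits directly on C8, an atom that gains a bond.

The forecaster reasoned that the dipole and the alkene would both be rich in electrons. It expected the oxygen on C7 to raise the filled orbital of the alkene, and it expected a poor orbital match for the methyl member. The forecaster reasoned that an acetyl group on C8 would pull electron density out of the dipole and lower its empty orbital. That should make the match with the alkene far more favourable. The forecaster judged that this gain would outweigh what delocalisation into the acetyl group would cost. The forecaster concluded that the acetyl member would have the lower barrier and that a definite gap would separate the two.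

Unless something else is named, an energy here is an electronic energy at ωB97M-V/def2-TZVP on geometries from B3LYP-D3(BJ)/def2-SVP in the gas phase and a barrier is counted from the separated molecules. The blind forecast that the acetyl member would have the lower barrier does not hold: the barrier in electronic energy above the separated molecules at ωB97M-V/def2-TZVP//B3LYP-D3(BJ)/def2-SVP in the gas phase for the methyl member, 2.4 kcal/mol, is lower than that for the acetyl member, 6.9 kcal/mol. On the gap, the blind forecast of 3.0 kcal/mol for the gap by which the acetyl member would lie below the other, both barriers taken in electronic energy above the separated molecules at ωB97M-V/def2-TZVP//B3LYP-D3(BJ)/def2-SVP in the gas phase, came out 7.5 kcal/mol too large. For the two members, the barrier in electronic energy above the separated molecules at ωB97M-V/def2-TZVP//B3LYP-D3(BJ)/def2-SVP in the gas phase of the methyl member lies 4.5 kcal/mol below that of the acetyl member.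

The transition states come next. The acetyl group stands on C8. The bond that C8 gains is C8-C7, and the question is how long it is at each saddle point. In the calculation, C8-C7 at the transition state of the methyl member, 2.40 Å, is shorter than that bond at the transition state of the acetyl member, 2.50 Å. The other new bond, C3-C9, closes at the methylene end. Across the two members, C3-C9 at the transition state of the acetyl member, 2.19 Å, is shorter than that bond at the transition state of the methyl member, 2.47 Å. Within each member the two forming bonds can be set against each other: C8-C7 at the transition state of the acetyl member, 2.50 Å, is longer than C3-C9, 2.19 Å, and C8-C7 at the transition state of the methyl member, 2.40 Å, is shorter than C3-C9, 2.47 Å.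

How far the bonds have come needs a measure of its own. The charges are IAO charges and the bond orders are of Wiberg's kind, in the IAO basis, at B3LYP-D3(BJ)/def2-SVP. By that measure, at the transition state of the methyl member, C3-C9 and C8-C7 are about equally far along. As to the place on the path, the transition state is early in both members.

The four reacting carbons can now be compared by charge, beginning with the two of the dipole. On that side, the charge on C8 at the transition state of the methyl member, -0.11 e, is more positive than that at the transition state of the acetyl member, -0.18 e, and the charge on C3 at the transition state of the methyl member, -0.31 e, is more negative than that at the transition state of the acetyl member, -0.20 e. The two carbons of the alkene come then: the charge on C7 at the transition state of the acetyl member, 0.00 e, is more positive than that at the transition state of the methyl member, -0.03 e, and the charge on C9 at the transition state of the acetyl member, -0.17 e, and that at the transition state of the methyl member, -0.17 e, are about the same.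

The step ends in the ring `C[C@@H]1CN(C)[C@@H](C)[C@@H]1OC(F)(F)F` for the methyl member and `CC(=O)[C@H]1[C@H](OC(F)(F)F)[C@H](C)CN1C` for the acetyl member. For the whole step, the reaction energy in electronic energy between the separate, relaxed molecules of the two sides at ωB97M-V/def2-TZVP//B3LYP-D3(BJ)/def2-SVP in the gas phase for the acetyl member, -57.7 kcal/mol, is higher than that for the methyl member, -72.8 kcal/mol.

Does the barrier go along with the C8-C7 distance at the transition state?

In this pair the lower barrier in electronic energy above the separated molecules at ωB97M-V/def2-TZVP//B3LYP-D3(BJ)/def2-SVP in the gas phase goes with the shorter C8-C7 distance at the transition state.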